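The bonds to be made and broken are read from the reaction `CC(C)(C)[C:7]#[N+:9][N-:2][C:6](C)=[CH2:3]>>CC(C)(C)[C:7]1=[N:9][N:2]=[C:6](C)[CH2:3]1`. As drawn, from left to right, this step is a 1,5-electrocyclisation of an N-vinyl nitrile imine. C7-C3 is the new bond on the product side, and no bond is gone. C7-N9 drops from a triple to a double bond, C6-C3 drops to a single bond, and N2-C6 rises to a double bond. The reactant is an open chain running from C7 through N9 and N2 and C6 to C3. C7 carries a tert-butyl group, N9 bears a formal positive charge, and N2 bears a formal negative charge. C6 carries a methyl group, and C3 is a terminal methylene carbon with two hydrogens. The product is a five-membered ring built from these five atoms, with no formal charge on any of them. Around C7 stand the tert-butyl group, C3 and the doubly bonded N9. Around C6 stand the methyl group, C3 and the doubly bonded N2. C3 is now a ring methylene carbon bonded to both C6 and C7. Reaction energies are differences between the reactant and the product, each at its lowest located minimum; one set of geometries, optimised at B3LYP-D3(BJ)/def2-SVP, serves both levels; the comparison is of electronic energies in the gas phase. This step's reaction energy is -39.5 kcal/mol at B3LYP-D3(BJ)/def2-SVP and -50.0 kcal/mol at ωB97M-V/def2-TZVP: the reaction energy shifts by -10.5 kcal/mol. Among the 133 steps counted for this class, shifts run from -12.4 kcal/mol to -10.3 kcal/mol in eight cases of ten, with a median of -11.2 kcal/mol; this step is among those counted and lies inside that span. Given a further step of the class, take 11.2 kcal/mol off the value at B3LYP-D3(BJ)/def2-SVP, and the result estimates its reaction energy at ωB97M-V/def2-TZVP, give or take 1.2 kcal/mol (how far the span above reaches from its median); that margin is on the change of level alone. For this step the rule yields -39.5 kcal/mol less 11.2 kcal/mol, that is -50.7 kcal/mol, where ωB97M-V/def2-TZVP gives -50.0 kcal/mol; the difference, 0.7 kcal/mol, is inside the margin.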